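Look at which bonds have to be made and broken in `C1CCC[C:3](=[O+:8][O-:6])CC1.CC[OH:1]>>CC[O:1][C:3]1([O:8][OH:6])CCCCCC1`: C3-O1 forms, O6-H1 forms and O1-H1 breaks.

Now read the two sides of the arrow one species at a time. One reactant is `C1CCC[C:3](=[O+:8][O-:6])CC1`. Its ring has seven carbon atoms. In this molecule C3 carries a double bond to O8, and O8 in turn carries O6. The formal charges sit on that pair of oxygens: plus on O8, minus on O6. The other reactant is `CC[OH:1]`, where O1 carries an ethyl group and H1. On the right-hand side stands `CC[O:1][C:3]1([O:8][OH:6])CCCCCC1`. The seven-membered ring is still there. C3 now holds O1 with its ethyl group, and it holds O8 as well. O8 is joined to O6, and O6 carries the former H1. The formal charges are gone. So H1 has moved from O1 to O6, and C3-O8 drops to a single bond. Notice that O8 stands between C3 and O6 on both sides of the arrow, and that the ethyl group on O1 comes across unchanged.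

The step drawn here, read from left to right, is an addition of the O-H bond of a single water or alcohol molecule across a carbonyl oxide, computed in the gas phase.

The drawing gives you the atoms and the bonds; timing and energy are open, and for those you need the path. Two conventions come with it. The setting, unless another is named: electronic energy, B3LYP-D3(BJ)/def2-SVP, the gas phase, with a barrier measured from the complex of the two partners. Bond orders are Wiberg bond orders in the IAO basis and charges are IAO charges.

Take the three bonds by their labels, C3-O1, O6-H1 and O1-H1, and follow them from the reactant end: 25% into the stretch of the path in which the bonds change, the electronic energy at B3LYP-D3(BJ)/def2-SVP in the gas phase stands at 6.6 kcal/mol above the complex of the two partners; C3-O1 is 2.11 Å long (bond order 0.23), O6-H1 is 1.54 Å long (0.22), O1-H1 is 1.04 Å long (0.66).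

Where does the transition state lie? The transition state comes at 34% of the stretch of the path in which the bonds change. The climb to that point comes out as a 7.2 kcal/mol barrier at B3LYP-D3(BJ)/def2-SVP in the gas phase, in electronic energy, above the complex of the two partners. The second figure for the same climb is a 6.4 kcal/mol barrier at ωB97M-V/def2-TZVP//B3LYP-D3(BJ)/def2-SVP in the gas phase, in electronic energy, above the complex of the two partners.

How far have the bonds come at that saddle point? Early or late is judged here by the bond orders: on average the three forming and breaking bonds have come 28% of their way at the transition state (early under 40%, late over 60%), which makes it early; the place on the way, in per cent of the stretch, is a second measure.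

And of the two bonds to H1, which is further along there? At the transition state, O6-H1 and O1-H1 are about equally far along.

Does H1 leave O1 and only then bind to O6, or do the two bonds move as a pair? Along the path O6-H1 and O1-H1 change together. The path runs in one stage.

Where do the three bonds pass their midpoints? C3-O1 is half changed at 43% of the stretch of the path in which the bonds change; O6-H1 is half changed at 41% of that stretch; O1-H1 is half changed at 41% of that stretch.

Now keep your eye on C3, O6 and H1 at the next point we take: 98% into the stretch of the path in which the bonds change, the electronic energy at B3LYP-D3(BJ)/def2-SVP in the gas phase stands at 23.4 kcal/mol below the complex of the two partners; C3-O1 is 1.46 Å long (bond order 0.91), O6-H1 is 0.98 Å long (0.80), O1-H1 is 1.85 Å long (0.07).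

The point at 98% of that stretch is not the path's end: its energy stands 4.7 kcal/mol above the minimum at the product end of the path. The calculation gives a reaction energy of -28.1 kcal/mol at B3LYP-D3(BJ)/def2-SVP in the gas phase, in electronic energy, between the minima at the two ends of the path.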